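`C[O:5][C:7](C)(O)[CH:4](C)[OH:2]`

Question: what does replacing the hydrogen on C7 by a methyl group do to the barrier of this double oxygen shift, and what does each transition state look like?

Read the structures as drawn. In the methyl member the reaction is `C[O:5][C:7](C)(O)[CH:4](C)[OH:2]>>C[O:5][CH:4](C)[C:7](C)(O)[OH:2]`, in the hydrogen member it is `C[O:5][CH:7](O)[CH:4](C)[OH:2]>>C[O:5][CH:4](C)[CH:7](O)[OH:2]`. C7 and C4 are bonded to each other in reactant and product. In the reactant C7 bears the methoxy oxygen O5 and a hydroxyl group that takes no part, while C4 bears a methyl group and the hydroxyl oxygen O2. In the product the two oxygens have changed places. Four bonds change: C7-O2 forms, C4-O5 forms, C7-O5 breaks and C4-O2 breaks. The four reacting atoms make a ring of four at the saddle point. The varied group sits directly on C7, an atom that takes on one bond and gives up another.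

The forecaster pictured both carbons as taking on positive charge at the saddle point. It reasoned that a methyl group on C7 would feed electron density into that carbon, and that this would count for the saddle point above all. It thought that the tightness around the four-membered ring would take back part of that help. The methyl member was expected to need the smaller climb, by a moderate gap.

Now the energies, with their convention: unless something else is named, an energy here is an electronic energy at B3LYP-D3/TZVP in the gas phase, and a barrier is counted from the reactant as the data set optimised it on its own. The energies are the RGD1 data set's own, at B3LYP-D3/TZVP; the set assigned each saddle point to its reaction with a trained classifier and reports no path followed from any of them at a DFT level; bond orders and charges are ours, at B3LYP-D3(BJ)/def2-SVP on the data set's geometries. For the pair the calculation gives that the barrier in electronic energy at B3LYP-D3/TZVP in the gas phase (above the reactant as the data set optimised it on its own) of the methyl member lies 4.5 kcal/mol below that of the hydrogen member. On the two barriers side by side: the blind forecast that the methyl member would have the lower barrier holds: the barrier in electronic energy at B3LYP-D3/TZVP in the gas phase (above the reactant as the data set optimised it on its own) for the methyl member, 74.5 kcal/mol, is lower than that for the hydrogen member, 79.0 kcal/mol. On the size of the gap: the blind forecast of 3.0 kcal/mol for the gap by which the methyl member would lie below the other, both barriers taken in electronic energy at B3LYP-D3/TZVP in the gas phase (above the reactant as the data set optimised it on its own), came out 1.5 kcal/mol too small, which counts as a hit.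

Next come the two transition states, bond by bond; the bond orders are of Wiberg's kind, in the IAO basis, at B3LYP-D3(BJ)/def2-SVP on the data set's geometries. The methyl group stands on C7. The bond to ask about at once is C7-O5, the one that C7 gives up. The calculation gives that C7-O5 has made 77% of its change in bond order at the transition state of the methyl member, and that C7-O5 has made 72% of its change in bond order at the transition state of the hydrogen member. Within the methyl member, C7-O5 is further along than C7-O2 at the transition state of the methyl member, and C7-O5 is further along than C4-O5 at the transition state of the methyl member. For the other breaking bond of that member, at the transition state of the methyl member, C4-O2 is further along than C7-O2, and C4-O2 is further along than C4-O5 at the transition state of the methyl member. Within the hydrogen member, C7-O5 is further along than C7-O2 at the transition state of the hydrogen member, and C7-O5 is further along than C4-O5 at the transition state of the hydrogen member. For C4-O2 there, at the transition state of the hydrogen member, C7-O2 is less advanced than C4-O2, and at the transition state of the hydrogen member, C4-O2 is further along than C4-O5. Setting the remaining measures side by side, the two members are about the same in the mean share of their change in bond order that the four forming and breaking bonds have made, the share of its change in bond order that C7-O2 has made, the share of its change in bond order that C4-O5 has made, the share of its change in bond order that C4-O2 has made and the synchronicity, all at the transition state. On the position of the saddle point, the transition state is central in both members. For the two sides of the step the calculation gives that the reaction energy in electronic energy at B3LYP-D3/TZVP in the gas phase (between the molecules of the two sides, each as the data set optimised it on its own) for the methyl member, -3.4 kcal/mol, is lower than that for the hydrogen member, -1.9 kcal/mol.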